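In `C/[CH:8]=[CH:6]/[CH2:4][O:9]/[CH:1]=[CH:5]/C(N)=O` the ether oxygen O9 stands between two carbon chains. On one side O9 is bonded to the methylene carbon C4; C4 is bonded to C6, and C6 is doubly bonded to C8, which carries the methyl group. On the other side O9 is bonded to C1, and C1 is doubly bonded to C5, which carries the carboxamide group. Counted along the chain, C5, C1, O9, C4, C6 and C8 make six atoms, and a bond between the two ends closes them into a ring. The rearrangement is `C/[CH:8]=[CH:6]/[CH2:4][O:9]/[CH:1]=[CH:5]/C(N)=O>>C[C@@H:8]([CH:6]=[CH2:4])[C@@H:5](C(N)=O)[CH:1]=[O:9]`. In it C5-C8 forms and O9-C4 breaks. C1-O9 rises to a double bond and C4-C6 rises to a double bond, while C5-C1 drops to a single bond and C6-C8 drops to a single bond. C5 then bears the carboxamide group and an aldehyde group, and C8 bears the methyl group and a vinyl group.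

The same bonds change on both paths, so the fork lies in the name of the ring shape at the transition state: chair on one path, boat on the other, both with the carboxamide's carbonyl group s-cis to the reacting C5-C1 double bond. The chair path leads to `[CH2:4]=[CH:6][C@H:8](C)[C@H:5]([CH:1]=[O:9])C(N)=O` and the boat path to `[CH2:4]=[CH:6][C@H:8](C)[C@@H:5]([CH:1]=[O:9])C(N)=O`, two products that differ at C5 as drawn.

From these structures the forecaster reasoned that a chair would let all six atoms stagger. It reasoned that the lobes at the forming and breaking bonds would overlap there with no eclipsing. The methyl group on C8 and the carboxamide group on C5 were expected to sit pseudoequatorial in the chair. In a boat, C6 and C1 should eclipse one another across the ring, and the substituents would tend to collide. The forecaster judged that nothing in this substrate would favour the boat. The forecaster expected that the chair path would have the lower barrier, and that it would lie clearly below the boat. The forecaster also guessed a figure for that gap.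

Unless something else is named, an energy here is an electronic energy at ωB97M-V/def2-TZVP on geometries from B3LYP-D3(BJ)/def2-SVP in the gas phase, and a barrier is counted from the reactant at its lowest located minimum. On the order of the two computed barriers, the blind forecast that the chair path would have the lower barrier holds: the barrier in electronic energy above the reactant at its lowest located minimum at ωB97M-V/def2-TZVP//B3LYP-D3(BJ)/def2-SVP in the gas phase on the boat path, 35.4 kcal/mol, is higher than that on the chair path, 32.0 kcal/mol. The blind forecast of 4.0 kcal/mol for the gap by which the chair path would lie below the other, both barriers taken in electronic energy above the reactant at its lowest located minimum at ωB97M-V/def2-TZVP//B3LYP-D3(BJ)/def2-SVP in the gas phase, came out 0.6 kcal/mol too large, which counts as a hit.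

In the calculation, the barrier in electronic energy above the reactant at its lowest located minimum at ωB97M-V/def2-TZVP//B3LYP-D3(BJ)/def2-SVP in the gas phase of the boat path lies 3.4 kcal/mol above that of the chair path. The chair path is favoured over the boat path, of the paths computed. A second pair of barriers stands beside these: the barrier in electronic energy above the reactant at its lowest located minimum at B3LYP-D3(BJ)/def2-SVP in the gas phase on the chair path, 26.5 kcal/mol, is lower than that on the boat path, 29.0 kcal/mol. Between the reactant and the two products, the reaction energy in electronic energy between the separate, relaxed molecules of the two sides at ωB97M-V/def2-TZVP//B3LYP-D3(BJ)/def2-SVP in the gas phase on the chair path, -12.7 kcal/mol, and that on the boat path, -12.3 kcal/mol, are about the same.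

Next come the two transition states, each with the six reacting atoms in a ring. Bond orders are Wiberg bond orders in the IAO basis, at B3LYP-D3(BJ)/def2-SVP. The transition state is central in both paths. The chair structure has 2.40 Å for C5-C8 and 2.01 Å for O9-C4 at the chair transition state, and at the chair transition state, C5-C8 is less advanced than O9-C4. The boat structure has 2.47 Å for C5-C8 and 2.05 Å for O9-C4 at the boat transition state, and at the boat transition state, O9-C4 is further along than C5-C8. As for the balance between the forming and the breaking bond, the two paths are about the same in the share of its change in bond order that C5-C8 has made and the share of its change in bond order that O9-C4 has made, all at the transition state. Bond by bond, C5-C8 at the boat transition state, 2.47 Å, is longer than that bond at the chair transition state, 2.40 Å, and O9-C4 at the chair transition state, 2.01 Å, is shorter than that bond at the boat transition state, 2.05 Å.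

Does the C5-C8 distance at the transition state go along with the barrier in this pair?

In this pair the lower barrier in electronic energy above the reactant at its lowest located minimum at ωB97M-V/def2-TZVP//B3LYP-D3(BJ)/def2-SVP in the gas phase goes with the shorter C5-C8 distance at the transition state.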